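What does the step `c1ccc([C@@H:7]([C:2]#[CH:9])[O:1][CH:3]=[CH2:4])nc1>>c1ccc([CH:7]=[C:2]=[CH:9][CH2:4][CH:3]=[O:1])nc1` do to its bonds, and how high is its barrier?

C7 carries one hydrogen and three other groups: a six-membered ring of five carbons and one nitrogen, joined through the ring carbon next to the ring nitrogen; the alkyne carbon C2; and the ether oxygen O1. The alkyne ends at C9, which bears a hydrogen. On the other side of O1 stands a vinyl group, with C3 bonded to the oxygen and C4 as its methylene end. Read along the skeleton, C4, C3, O1, C7, C2 and C9 make an open chain: a double bond at one end, a triple bond at the other, and the single bond O1-C7 in the middle. C4 and C9, the two ends of that chain, are the atoms that a new bond can join. One bond forms, C4-C9, and one breaks, O1-C7. The four other bonds of the chain change order: C3-O1 rises to a double bond, C4-C3 drops to a single bond, C7-C2 rises to a double bond, and C2-C9, a triple bond in the reactant, is a double bond in the product. The product therefore holds an aldehyde group at C3 and O1, a methylene at C4 that links the aldehyde carbon to C9, and an allene across C7, C2 and C9, with the nitrogen-bearing ring on C7. The bonds of the nitrogen-bearing ring do not change. This is a propargyl Claisen rearrangement. At the saddle point the reacting atoms form a ring of six atoms.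

Each number in a solvent rests on single points at the gas-phase geometries, in electronic energy at B3LYP-D3(BJ)/def2-SVP, and is set against the gas phase; the barrier is counted from the minimum at the reactant end of the path; up to 0.5 kcal/mol counts as about the same. For this rearrangement the calculation finds a barrier of 22.4 kcal/mol in the gas phase. With the conductor-like model, acetonitrile lowers the barrier by 0.3 kcal/mol; toluene lowers it by 0.1 kcal/mol: both count as about the same as in the gas phase. With SMD, acetonitrile lowers the barrier by 0.6 kcal/mol; toluene lowers it by 0.8 kcal/mol. Between the conductor-like model and SMD the barrier differs most for toluene: by 0.7 kcal/mol, SMD's being the lower. Charges are IAO charges. The labelled atoms are the ether oxygen O1, the vinyl carbons C3 and C4, the ring-bearing carbon C7 and the alkyne carbons C2 and C9, and at them C4-C9 forms, O1-C7 breaks, C3-O1 and C7-C2 rise to double bonds, C4-C3 drops to a single bond and C2-C9 goes from a triple bond to a double bond. At the transition state the labelled atoms bear about as much charge, signs aside, as at the reactant end of the path. In every 100 steps computed alike whose labelled atoms bear about as much charge, signs aside, at the transition state, acetonitrile in the conductor-like model lowers the barrier in 51, raises it in 16 and leaves it about the same in 33: this step belongs to the 33 with about the same barrier; in SMD acetonitrile lowers this step's barrier.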